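`C#[C:6][C:1](=O)[NH:2][C:5](N)=O`

On the drawn reactant, the carbonyl carbon C1 bears an ethynyl group through C6, the inner carbon of the triple bond. C1 is joined by the nitrogen N2, which carries one hydrogen, to a second carbonyl carbon, C5, and C5 carries an amino group. The two carbonyl groups thus flank N2. The reaction as drawn is `C#[C:6][C:1](=O)[NH:2][C:5](N)=O>>C#[C:6][C:5](N)=O.O=[C:1]=[NH:2]`. Read from left to right, C5-C6 forms while C1-C6 and N2-C5 break, and N2-C1 rises to a double bond in the small cumulated fragment on the right. The ethynyl group moves from C1 to C5, so C5 keeps its amino group and its oxygen while C1 and N2 leave as one fragment with the oxygen of C1. At the transition state the reacting atoms C1, N2, C5 and C6 form a ring of four atoms.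

The forecaster reasoned that the step would be a shift of the alkynyl group across the array of C1, N2 and C5. It reasoned that the migrating carbon would have to bridge two carbonyl carbons held apart by the planar amide linkage. The forecaster thought that a linear alkynyl carbon would offer little directional flexibility. The forecaster expected the carbonyl groups and the loss of the cumulated fragment to help the step along, but it expected neither to remove the cost of the four-membered arrangement. Such a transfer should be costly.

The forecaster pictured C1-C6 lengthening and C5-C6 shortening in a coordinated motion. A tetrahedral-like arrangement at C5 should build up with N2 still attached. The N2-C5 bond would break only once C5-C6 was essentially made. The forecaster concluded that C1-C6 would change earlier than N2-C5. The forecaster judged that the transition state would be central in the overall geometric change because the migrating carbon would be about equidistant from the two carbonyl carbons. The forecaster pictured the departure of nitrogen as a distinct later event past the single saddle point, and it concluded that the path would run in two stages.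

The path itself can now be followed from the reactant end. The level is B3LYP-D3(BJ)/def2-SVP in the gas phase and the energies are given in electronic energy, unless something else is named; a barrier is counted from the minimum at the reactant end of the path. Bond orders are Wiberg bond orders in the IAO basis.

The point to inspect on the climb is one where the distances around the ring can be compared directly. 24% into the stretch of the path in which the bonds change, the electronic energy at B3LYP-D3(BJ)/def2-SVP in the gas phase stands at 45.6 kcal/mol above the minimum at the reactant end of the path; C5-C6 is 2.22 Å long (bond order 0.08), C1-C6 is 1.48 Å long (0.96), N2-C5 is 1.77 Å long (0.70).

The eye moves next to the top of the climb. Where does the transition state lie? The transition state comes at 57% of the stretch of the path in which the bonds change. On its position along the path, the blind forecast that the transition state would be central holds: judged by how far the bond changes have come, the transition state is central. The structure at the saddle point shows how the three ring bonds stand against one another. 57% into the stretch of the path in which the bonds change, the electronic energy at B3LYP-D3(BJ)/def2-SVP in the gas phase stands at 75.5 kcal/mol above the minimum at the reactant end of the path; C5-C6 is 1.79 Å long (bond order 0.52), C1-C6 is 1.61 Å long (0.75), N2-C5 is 2.15 Å long (0.23). At 57% of that stretch the path is not yet at its end: the energy there lies 67.4 kcal/mol above the minimum at the product end of the path. The step comes with an 8.1 kcal/mol reaction energy in electronic energy between the minima at the two ends of the path at B3LYP-D3(BJ)/def2-SVP in the gas phase.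

How high is the climb to the saddle point? The climb gives a barrier of 75.5 kcal/mol in electronic energy above the minimum at the reactant end of the path at B3LYP-D3(BJ)/def2-SVP in the gas phase. Beside it stands a barrier of 79.8 kcal/mol in electronic energy above the minimum at the reactant end of the path at ωB97M-V/def2-TZVP//B3LYP-D3(BJ)/def2-SVP in the gas phase. As for the height of the climb, the blind forecast of 52.0 kcal/mol for the barrier in electronic energy above the minimum at the reactant end of the path at B3LYP-D3(BJ)/def2-SVP in the gas phase came out 23.5 kcal/mol too low.

Do the bonds change together or one after the other? The bonds that break can be timed individually. N2-C5 reaches half of its change at 38% of the stretch of the path in which the bonds change, and C1-C6 reaches half of its change at 71% of that stretch. For the bond that forms, C5-C6 reaches half of its change at 56% of that stretch. The guess that N2-C5 would break only once C5-C6 was essentially made thus does not hold. Regarding the sequence, the blind forecast that C1-C6 would change before N2-C5 along the path does not hold: along the path N2-C5 changes before C1-C6. At the transition state, C1-C6 is less advanced than N2-C5, and at the transition state, C5-C6 is further along than C1-C6.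

The remaining matter is the shape of the path as a whole. The blind forecast that the path would run in two stages does not hold: along the path the bonds change in one stage.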